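`C/[N+:4]([CH2-:5])=[CH:9]/C#N.N#C[C:3]#[CH:8]>>C[N:4]1[CH2:5][CH:8]=[C:3](C#N)[C@H:9]1C#N`

`C/[N+:4]([CH2-:5])=[CH:9]/C#N.CC(C)(C)[C:3]#[CH:8]>>CC(C)(C)[C:3]1=[CH:8][CH2:5][N:4](C)[C@@H:9]1C#N`

One class holds both reactions shown: taken from left to right as drawn, either one is a 1,3-dipolar cycloaddition of an azomethine ylide to an alkyne.

One change separates the two: the group on C3 is a cyano group in the cyano member and a tert-butyl group in the tert-butyl member. Left-hand side of each: two separate molecules. One is the azomethine ylide, with the formal plus charge on N4, the formal minus charge on the methylene end C5, and a double bond from N4 to C9. The other is a terminal alkyne, with C3 triple-bonded to C8, hydrogen on C8 and the varied group on C3. Right-hand side of each: one molecule, a five-membered ring running N4, C5, C8, C3, C9 and back to N4, with both formal charges gone. Same bookkeeping for both members: two bonds form, C9-C3 and C5-C8, and these close the ring. C3-C8 is a triple bond on the left and a double bond on the right. The carbon-nitrogen double bond of the ylide ends up as a single bond. Note the position: the varied group sits directly on C3, an atom whose bonds change. On the left that atom is an alkyne carbon; on the right it is a ring carbon, double-bonded to C8 and bonded to C9.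

Reaction energies are ranked with their signs, the more negative being the lower, and not ranked at 1.0 kcal/mol or less apart; both reaction energies are defined alike: the difference between the separate, relaxed molecules of the two sides, with the left-hand side subtracted; what is compared throughout is the reaction energy at B3LYP-D3(BJ)/def2-SVP in the gas phase; the same structures, optimised at B3LYP-D3(BJ)/def2-SVP, are used for both kinds of energy, and the harmonic frequencies come from that level; free energy is meant at 298.15 K, with each molecule as an ideal gas at 1 atm; both reactions join two molecules into one; the entropy lost with the free motion of two molecules enters only the free energy, with a plus sign.

For the reaction energy in electronic energy the calculation returns -72.5 kcal/mol for the cyano member and -72.6 kcal/mol for the tert-butyl member; the two differ by 0.1 kcal/mol: too close to call.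

In free energy the cyano member shows a reaction energy of -55.7 kcal/mol, the tert-butyl member one of -54.1 kcal/mol: the cyano member is lower in reaction energy by 1.6 kcal/mol.

The difference, the tert-butyl member's reaction energy less the cyano member's, is what a formal exchange would cost or give: the tert-butyl member's reaction forwards together with the cyano member's backwards.

On going from electronic energy to free energy the reaction energy of the cyano member shifts by +16.8 kcal/mol, the one of the tert-butyl member by +18.5 kcal/mol; the difference reads -0.1 kcal/mol in electronic energy and +1.6 kcal/mol in free energy and so changes by 1.7 kcal/mol.

For 545 counted pairs from 374 reactions of the class, this change of the kind of energy shifts a reaction energy by 17.7 kcal/mol and the difference within a pair by 0.7 kcal/mol, median sizes; in eight pairs out of ten the difference changes by at most 1.6 kcal/mol; 468 pairs can be ranked in electronic energy, and in free energy the ranking is unchanged in 429, reversed in none and lost, as too close, in 39; this pair is one of the pairs counted for the class.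

Looking ahead to the next pair of this class, carry the difference in electronic energy over unchanged; eight times out of ten the difference in free energy lies within 1.6 kcal/mol of that; of the 468 ranked pairs the ranking survives in 429; one reaction energy alone shifts by 17.7 kcal/mol in the median, at least double the 0.7 kcal/mol of a difference; what is measured is the change of the kind of energy, not the error of the harmonic treatment.

This pair: a change of 1.7 kcal/mol in the difference, outside the 1.6 kcal/mol that covers eight pairs in ten; the call is too close in electronic energy; in free energy the lower reaction energy belongs to the cyano member.

How often such an estimate holds was counted on some computed cases of the class; for further cases it may hold less often.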